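I start with what is drawn. The reactant is `CC(C)=NNC(=O)O`, with labels `C[C:1](C)=[N:3]N[C:5](O)=[O:8]`. C1 carries two methyl groups and is doubly bonded to N3. N3 is joined to a second nitrogen, which bears a hydrogen. That nitrogen is joined to C5. C5 carries a hydroxyl group and is doubly bonded to O8.

Now the product, `C[C:1]1(C)[O:8][C@:5]2(O)N[N:3]21`. C5-N3 forms. C1-O8 forms. C1-N3 drops to a single bond. C5-O8 drops to a single bond. So C1, O8, C5 and N3 make a ring of four atoms. C5, N3 and the linking nitrogen make a ring of three atoms. The two rings share the bond between C5 and N3.

What would one expect from this alone? The forecaster reasoned that two double bonds are given up at once and that the bicyclic product should lie high above the reactant. It reasoned that the barrier should therefore be large. It reasoned that such a climb should put the transition state late. On the sequence, the forecaster thought the lone pair on N3 should make it the better attacker and that C5 should be the better target. The forecaster judged O8 and C1 to be the poorer pair. It expected N3 to reach C5 first, and it expected O8 to close onto C1 afterwards. The forecaster pictured this gap as wide enough that the path would run in two stages.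

Now I walk the path. I need conventions before any number. For the energies, barriers are counted from the minimum at the reactant end of the path; unless something else is named they are given in electronic energy, in the gas phase, at B3LYP-D3(BJ)/def2-SVP. For the bonds, the bond orders are of Wiberg's kind, in the IAO basis.

Where is the top, and where do the two new bonds stand there? The calculation gives this point: at 56% of the stretch of the path in which the bonds change the electronic energy at B3LYP-D3(BJ)/def2-SVP in the gas phase is 76.6 kcal/mol above the minimum at the reactant end of the path, with C5-N3 at 1.85 Å (bond order 0.36), C1-O8 at 1.70 Å (0.57). I commit to this as the summit. On its place among the bond changes, the blind forecast that the transition state would be late does not hold: judged by how far the bond changes have come, the transition state is central.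

Next I look at the product end of the stretch. What are the two new bonds like there, and what is the energy? The calculation finds that at 97% of the stretch of the path in which the bonds change the electronic energy at B3LYP-D3(BJ)/def2-SVP in the gas phase is 64.1 kcal/mol above the minimum at the reactant end of the path, with C5-N3 at 1.56 Å (bond order 0.80), C1-O8 at 1.49 Å (0.84).

Do the bonds change one by one? On the sequence, the blind forecast that C5-N3 would change before C1-O8 along the path has the numbers leaning against it: at the summit they put C1-O8 ahead, though not by enough on every measure for a firm call. On the form of the path, the forecast that the path would run in two stages does not hold: the path runs in one stage.

Now the height. From the path itself the calculation gives a barrier of 76.6 kcal/mol in electronic energy above the minimum at the reactant end of the path at B3LYP-D3(BJ)/def2-SVP in the gas phase. Single points on the same geometries give a barrier of 69.8 kcal/mol in electronic energy above the minimum at the reactant end of the path at ωB97M-V/def2-TZVP//B3LYP-D3(BJ)/def2-SVP in the gas phase. On the height, the blind forecast of 58.0 kcal/mol for the barrier in electronic energy above the minimum at the reactant end of the path at B3LYP-D3(BJ)/def2-SVP in the gas phase came out 18.6 kcal/mol too low.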